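`N#CC[N:8]=[N+:9]=[N-:2].Br[C:5]#[CH:1]`

Notes to self, reading the drawing: a cyanomethyl group sits on N8, bromine on C5 and hydrogen on C1, in `N#CC[N:8]=[N+:9]=[N-:2].Br[C:5]#[CH:1]>>N#CC[n:8]1[n:9][n:2][c:5](Br)[cH:1]1`. As drawn, from left to right, this step is a 1,3-dipolar cycloaddition of an azide to an alkyne.

The left side has two molecules. One is azidoacetonitrile, a chain of three nitrogens, N8, N9 and N2, with a methylene on N8 and the cyano group on that methylene; N9 carries the formal plus charge and N2 the formal minus charge. The other is bromoacetylene, two carbons joined by a triple bond. The right side is one molecule, a five-membered ring of N8, N9, N2, C5 and C1, drawn with no formal charges. Two bonds are new, N8-C1 and N2-C5, and they close that ring. As drawn, no bond is gone. C1-C5 is a triple bond on the left and a ring bond on the right.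

The comparison is of electronic energies in the gas phase; the geometries come from B3LYP-D3(BJ)/def2-SVP and stay the same at both levels; a reaction energy is the difference between the separate, relaxed molecules of the two sides. From M06-2X/def2-TZVP to ωB97M-V/def2-TZVP this step's reaction energy goes from -72.9 kcal/mol to -76.6 kcal/mol, a shift of -3.7 kcal/mol. Over 427 counted steps of this class, the shift has its median at -3.5 kcal/mol; -4.5 kcal/mol to -3.1 kcal/mol holds eight of ten; this step, one of those counted, lies inside that span. With a further step of this class in hand, its reaction energy at M06-2X/def2-TZVP less 3.5 kcal/mol stands for the one at ωB97M-V/def2-TZVP, with a margin of 1.0 kcal/mol, that span's farthest reach from its median; that margin is on the change of level alone. For this step the rule yields -72.9 kcal/mol less 3.5 kcal/mol, that is -76.4 kcal/mol, against -76.6 kcal/mol at ωB97M-V/def2-TZVP, a gap of 0.2 kcal/mol, inside the margin.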